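In the reaction drawn as `CC(=O)[N-:1][N+:5](C)=[CH2:7].Clc1ccc([C:9]#[CH:4])cc1>>CC(=O)[N:1]1[N:5](C)[CH2:7][C:9](c2ccc(Cl)cc2)=[CH:4]1`, an acetyl group sits on N1, a methyl group sits on N5, and C7 is a methylene end; C4 carries a hydrogen and C9 carries the chlorophenyl ring. As drawn, from left to right, this step is a 1,3-dipolar cycloaddition of an azomethine imine to an alkyne. Partner A is `[CH2:7]=[N+:5](C)[N-:1]C(C)=O`, which bears N1, N5 and C7, and partner B is `[CH:4]#[C:9]c1ccc(Cl)cc1`, which bears C4 and C9. Two bonds form, N1-C4 and C7-C9. C7-N5 drops to a single bond, and C9-C4 is drawn as a double bond in the product. The product holds a five-membered ring.

The forecaster reasoned that N1 would be the nucleophilic end of partner A and that C7 would be its electrophilic end. It expected the terminal carbon C4 to be the more accessible and more electron-poor site of partner B. The forecaster expected N1 attacking C4 to be the main interaction, since partial character at C9 would spread into the chlorinated ring at low cost. The forecaster reasoned that a lead for C7-C9 would leave residual character on the bare C4 with no stabilization. The forecaster concluded that N1-C4 would be further along than C7-C9 at the transition state and that the C7-C9 contact would be notably longer. The forecaster reasoned that the acetyl group should temper partner A and that partner B should be only modestly activated. It expected some added cost from bending at the alkyne carbons. Then the forecaster guessed a figure for the barrier and one for each forming distance.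

The optimised saddle point has C7-C9 at 2.36 Å and N1-C4 at 2.15 Å at the transition state. For the carbon-carbon contact, the forecast of 2.40 Å for C7-C9 proved 0.04 Å too long, which counts as a hit. The forecast of 2.10 Å for N1-C4 proved 0.05 Å too short, which counts as a hit. The finished bonds come to a C7-C9 distance of 1.52 Å at the product end of the path and an N1-C4 distance of 1.39 Å.

How far the bonding has moved needs a scale: charges are IAO charges and bond orders are Wiberg bond orders in the IAO basis, at B3LYP-D3(BJ)/def2-SVP. The saddle point holds C7-C9 with a bond order of 0.24 at the transition state and N1-C4 with a bond order of 0.31. Of the bonds already drawn, it holds C7-N5 with a bond order of 1.47 and C9-C4 with a bond order of 2.48. C7-C9 has made 24% of its change in bond order, and N1-C4 has made 28% of its change in bond order. Concerning the balance between the two new bonds, the blind forecast that N1-C4 would be further along than C7-C9 at the transition state does not hold: N1-C4 and C7-C9 are about equally far along at the transition state. The two forming bonds have made 26% of their change in bond order on average at the transition state, and the saddle point is early. Along the path the bonds change in one stage.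

Which partner gives up charge? Partner A has given up 0.10 e of charge at the transition state, and partner B has taken up 0.10 e of charge at the transition state. On the orbital side, the gap from the HOMO of partner A to the LUMO of partner B at B3LYP-D3(BJ)/def2-SVP, 4.7 eV, and the gap from the HOMO of partner B to the LUMO of partner A at B3LYP-D3(BJ)/def2-SVP, 4.8 eV, are about the same.

How high is the barrier? One convention applies from here on: unless something else is named, an energy here is an electronic energy at ωB97M-V/def2-TZVP on geometries from B3LYP-D3(BJ)/def2-SVP in the gas phase and a barrier is counted from the complex of the two partners. The calculation puts the step at a 13.9 kcal/mol barrier at ωB97M-V/def2-TZVP//B3LYP-D3(BJ)/def2-SVP in the gas phase, in electronic energy, above the complex of the two partners. The blind forecast of 13.0 kcal/mol for the barrier in electronic energy above the complex of the two partners at ωB97M-V/def2-TZVP//B3LYP-D3(BJ)/def2-SVP in the gas phase proved 0.9 kcal/mol too low, which counts as a hit.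

The price of bending each partner into shape can be set beside the interaction between them. The 12.0 kcal/mol of electronic energy to distort partner A, the 8.4 kcal/mol of electronic energy to distort partner B and the electronic interaction energy of -12.3 kcal/mol between them add up to the barrier of 8.1 kcal/mol in electronic energy above the separated molecules at B3LYP-D3(BJ)/def2-SVP in the gas phase.

Where does the step end? The path closes with a -60.3 kcal/mol reaction energy at ωB97M-V/def2-TZVP//B3LYP-D3(BJ)/def2-SVP in the gas phase, in electronic energy, between the minima at the two ends of the path.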